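Let us put the propanoyl member on the board: `CCC(=O)CC[C:5](C)([CH3:8])[Se@@:6](C)=[O:1]>>CCC(=O)CC[C:5](C)=[CH2:8].C[Se:6][OH:1]`. Se6 carries a methyl group and a doubly bonded O1, and it sits on C5. C5 also bears a methyl group, the methyl carbon C8 and a chain of two methylene units that ends in the propanoyl group. Reading across the arrow, H8 passes from C8 to O1: H8-C8 breaks, H8-O1 forms, C5-Se6 breaks, Se6-O1 drops to a single bond, and C8-C5 rises to a double bond.

Now the partner: `C[Se@:6](=[O:1])[C:5](C)(CCC(F)(F)F)[CH3:8]>>C[Se:6][OH:1].C[C:5](CCC(F)(F)F)=[CH2:8]`. The labels mark the corresponding atoms. The one change stands at the end of the chain, where a trifluoromethyl group takes the place of the propanoyl group. This group sits neither on a reacting atom nor next to one. Two methylene units lie between it and C5.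

What does a change at that position do to the barrier? And what, if anything, differs among the reacting atoms? Here the level is ωB97M-V/def2-TZVP//B3LYP-D3(BJ)/def2-SVP in the gas phase, energies are told in electronic energy and a barrier is measured from the reactant at its lowest located minimum, save where something else is named. On the barrier, from the trifluoromethyl member to the propanoyl member the barrier in electronic energy above the reactant at its lowest located minimum at ωB97M-V/def2-TZVP//B3LYP-D3(BJ)/def2-SVP in the gas phase goes up by 2.0 kcal/mol, from 25.7 kcal/mol to 27.7 kcal/mol.

Now we look inside each transition state. The bond orders are of Wiberg's kind, in the IAO basis and the charges are IAO charges, at B3LYP-D3(BJ)/def2-SVP. Where along the path does each member stand? The transition state is central in both members.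

We begin at the carbon that carries the chain. C5-Se6 is the breaking bond there, and what charge does Se6 hold at the saddle point? The optimised structures have Se6 with a charge of 0.68 e at the transition state of the propanoyl member and Se6 with a charge of 0.66 e at the transition state of the trifluoromethyl member.

Next comes the hydrogen in transit, with H8 between C8 and O1. Which of H8-C8 and H8-O1 has come further in each member? At the transition state of the propanoyl member, H8-C8 and H8-O1 are about equally far along, and at the transition state of the trifluoromethyl member, H8-C8 and H8-O1 are about equally far along.

Then the overall progress of the bonds and the charges on the other reacting atoms. The two members are about the same in the mean share of their change in bond order that the three forming and breaking bonds have made, the charge on H8, the charge on C8, the charge on C5, the charge on O1 and the synchronicity, all at the transition state.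

Where does each step end? Each member gives an alkene that still carries its chain, along with the small selenium fragment that now holds the former H8 on O1. The reaction energy in electronic energy between the separate, relaxed molecules of the two sides at ωB97M-V/def2-TZVP//B3LYP-D3(BJ)/def2-SVP in the gas phase for the propanoyl member, 5.6 kcal/mol, is higher than that for the trifluoromethyl member, 2.3 kcal/mol.

Back to the barriers for a last look: the barrier in electronic energy above the reactant at its lowest located minimum at B3LYP-D3(BJ)/def2-SVP in the gas phase for the trifluoromethyl member, 18.1 kcal/mol, and that for the propanoyl member, 18.9 kcal/mol, are about the same.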